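Let us read the drawing before anything else. The reactant `C[C:3]1([OH:2])C[CH2:6][C:7]1(C)O` is a four-membered carbon ring in which two neighbouring ring carbons, C3 and C7, each carry a methyl group and a hydroxyl group. O2 is the hydroxyl oxygen on C3. C6 is the ring methylene bonded to C7, and one further methylene sits between C6 and C3. The product `C[C:3]1([C:7](C)(O)[OH:2])C[CH2:6]1` is a three-membered ring in which C3 keeps its methyl group, while C7 now stands outside the ring with a methyl group and two hydroxyl groups.

Which bonds have to change? C3-C6 forms and C7-O2 forms. C7-C6 breaks and C3-O2 breaks. The four reacting atoms C3, O2, C7 and C6 make up a ring of four atoms at the saddle point, and the link between C3 and C7 is drawn the same on both sides. No proton changes its place and no formal charge is drawn anywhere.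

What would one expect from this alone? The forecaster reasoned that a neutral exchange of two groups between neighbouring carbons gets no help from a charge or a proton. It thought that the two shifting groups could not both be well stabilised at once. The forecaster judged that the hydroxyl lone pairs and the methyl groups would give some relief, though it expected that relief to stay below what a cationic shift would enjoy, so it expected a very high barrier. For the geometry, the forecaster pictured C6 as an almost symmetric bridge between C3 and C7, with the breaking bond expected to be as long as the forming one or slightly longer. It reasoned that the forming contact would begin from a separation that is short to begin with, so the breaking bond should have lost a greater share of its bond order than the forming one has won.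

Now we look at the saddle point itself. The calculation gives C3-C6 at 1.97 Å and C7-O2 at 2.32 Å and C7-C6 at 2.40 Å and C3-O2 at 2.05 Å at the transition state. On the forming carbon-carbon contact: the forecast of 1.90 Å for C3-C6 was 0.07 Å too short, which counts as a hit. On the breaking one: the forecast of 1.95 Å for C7-C6 was 0.45 Å too short.

Lengths alone leave open how far each bond has changed, and for that we turn to bond orders, where the bond orders are of Wiberg's kind, in the IAO basis and the charges are IAO charges, at B3LYP-D3(BJ)/def2-SVP on the data set's geometries. On the two carbon-carbon bonds: C3-C6 stands at 35% of its change in bond order at the transition state, and C7-C6 stands at 72% of its change in bond order. Comparing these two: the blind forecast that C7-C6 would be further along than C3-C6 at the transition state holds: at the transition state, C3-C6 is less advanced than C7-C6. How do the two bonds to oxygen stand? For these the calculation finds that C3-O2 stands at 71% of its change in bond order at the transition state, and C7-O2 stands at 13% of its change in bond order. Among the breaking bonds, at the transition state, C7-C6 and C3-O2 are about equally far along. Over all four, the four forming and breaking bonds have made 48% of their change in bond order on average at the transition state, and the saddle point is central. The calculation also gives a synchronicity of 0.67 at the transition state.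

Where does the charge sit while O2 is between its two carbons? The calculation puts -0.81 e on O2 at the transition state, next to 0.35 e on C7 and 0.17 e on C3.

Only now do we ask how high the barrier is. A word on conventions: barriers are counted from the reactant as the data set optimised it on its own; unless something else is named they are given in electronic energy, in the gas phase, at B3LYP-D3/TZVP. The saddle point and the energies, at B3LYP-D3/TZVP, come from the RGD1 data set, which assigned the saddle point to this reaction with a trained classifier and reports no path followed from it at a DFT level; ours, on the data set's geometries, are the bond orders and charges, at B3LYP-D3(BJ)/def2-SVP. The calculation gives a 75.9 kcal/mol barrier in electronic energy at B3LYP-D3/TZVP in the gas phase (above the reactant as the data set optimised it on its own). On that height: the blind forecast of 62.0 kcal/mol for the barrier in electronic energy at B3LYP-D3/TZVP in the gas phase (above the reactant as the data set optimised it on its own) was 13.9 kcal/mol too low. For the two sides set against each other, the calculation gives a reaction energy of -7.6 kcal/mol in electronic energy at B3LYP-D3/TZVP in the gas phase (between the molecules of the two sides, each as the data set optimised it on its own). For the way back, it gives a reverse barrier in electronic energy at B3LYP-D3/TZVP in the gas phase (above the product as the data set optimised it on its own) that comes to 83.6 kcal/mol.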